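The reactants are formaldehyde, `[O:5]=[CH2:9]`, and a diimine, `[H]/N=C(/C)[CH:1](/[C:3](C)=N\[H])[CH3:8]`. In the diimine, C1 is a methine carbon that carries two imine carbons, one of them C3, and the methyl carbon C8, which bears H8. C3 itself holds a methyl group and a doubly bonded nitrogen. In formaldehyde, O5 is doubly bonded to C9. The products are `[H]/N=C(/C)[CH:1]=[CH2:8]` and `[H]/N=[C:3](/C)[O:5][CH3:9]`. Set side by side, the drawings show four bonds made or unmade. C9-H8 forms and C3-O5 forms, so both ends of the carbonyl group take up a new partner. H8-C8 breaks and C3-C1 breaks, so the diimine gives up a hydrogen and an imine carbon from neighbouring atoms. C1-C8 rises to a double bond, and C9-O5 drops to a single bond. The reacting atoms C1, C3, O5, C9, H8 and C8 form a ring of six atoms at the transition state.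

From the structures alone, the forecaster reasoned that cleaving a strong carbon-carbon bond and an unactivated methyl bond to hydrogen should be costly. The forecaster judged the compensation from the new conjugation and from the imidate product to be small, so it expected a large barrier. The forecaster pictured oxygen attack building a tetrahedral-like arrangement at C3, with the imine nitrogen expected to take up the charge. The forecaster inferred that C3-C1 could stay fairly intact. The hydrogen was expected to sit roughly between its two carbons, and the forecaster thought that such a stretch would cost a short bond much of its bond order. The forecaster concluded that H8-C8 should be somewhat further along than C3-C1.

The RGD1 data set gives the saddle point and the energies: electronic energies at B3LYP-D3/TZVP in the gas phase, each side as the set optimised it, each molecule on its own. Ours, on the set's geometries, are the bond orders (Wiberg, IAO basis) and the IAO charges, at B3LYP-D3(BJ)/def2-SVP. The set assigned the saddle point to this reaction with a trained classifier, and it reports no path followed from it at a DFT level.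

The optimised saddle point has lengths of 1.91 Å for C9-H8 and 1.59 Å for C3-O5 and 1.14 Å for H8-C8 and 2.20 Å for C3-C1 at the transition state. For the bond to hydrogen, the forecast of 1.48 Å for H8-C8 came out 0.34 Å too long. The forecast of 1.85 Å for C3-C1 came out 0.35 Å too short. How far has each bond come? At the imine carbon, C3-C1 has made 66% of its change in bond order, and C3-O5 has made 62% of its change in bond order. At the hydrogen, H8-C8 has made 14% of its change in bond order, and C9-H8 has made 13% of its change in bond order. Concerning the two breaking bonds, the blind forecast that H8-C8 would be further along than C3-C1 at the transition state does not hold: at the transition state, C3-C1 is further along than H8-C8. Over the whole ring, the four forming and breaking bonds have made 39% of their change in bond order on average at the transition state, and the transition state is early. How high is the climb? The calculation finds a barrier above the separate reactants that comes to 62.6 kcal/mol. On this energy, the blind forecast of 75.0 kcal/mol for the barrier came out 12.4 kcal/mol too high. The two sides compare through a reaction energy that comes to -0.3 kcal/mol. The way back has a 62.9 kcal/mol reverse barrier above the separate products.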